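Start with what sits on the reacting atoms in the drawing: `C[C:9](=[CH2:7])[CH2:2][S@@:8](C)=[N:3]C(=O)c1cc(F)cc(F)c1>>C[C:9]([CH2:7][N:3](C(=O)c1cc(F)cc(F)c1)[S:8]C)=[CH2:2]`. As drawn, from left to right, this step is a [2,3] rearrangement of an allyl sulfilimine to an N-allyl sulfenamide.

The molecule on the left is the allyl sulfilimine. Its sulfur, S8, carries a methyl group and is drawn with a defined configuration. S8 is also bonded to C2, the methylene group at one end of a three-carbon allyl chain. The middle carbon of that chain, C9, bears a methyl group, and the far end, C7, is a methylene end double-bonded to C9. The nitrogen, N3, is double-bonded to S8 and carries a benzoyl group through its carbonyl carbon. The benzene ring of that group has two fluorine atoms, each meta to the carbonyl.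

The molecule on the right is the N-allyl sulfenamide. N3 now has three neighbours: the carbonyl carbon of the benzoyl group, S8 and C7. S8 has two neighbours, N3 and its methyl group, and the drawing marks no configuration there. C7 is now a methylene group bonded to N3, and C2 is now the methylene end of the chain.

C7-N3 forms as the new bond. C2-S8 breaks. C9-C2 rises to a double bond, and C7-C9 drops to a single bond. The sulfur-nitrogen link is drawn double on the left and single on the right.

The two levels differ in how the energy is computed, not in the structures: the geometries are those of B3LYP-D3(BJ)/def2-SVP; the comparison is of electronic energies in the gas phase; each reaction energy is taken between the reactant and the product, each at its lowest located minimum. At M06-2X/def2-TZVP this step's reaction energy is -16.2 kcal/mol; at ωB97M-V/def2-TZVP it is -15.2 kcal/mol; that is a shift of +1.0 kcal/mol. Among the 70 steps counted for this class, the same change of level shifts the reaction energy by +1.2 kcal/mol in the median, by +0.4 kcal/mol to +1.8 kcal/mol in eight of ten; among those counted, this step lies inside that span. Given a further step of the class, add 1.2 kcal/mol to its reaction energy at M06-2X/def2-TZVP to estimate the one at ωB97M-V/def2-TZVP, usually to within 0.8 kcal/mol (how far that span reaches from its median); that margin is on the change of level alone; in this class the margin exceeds half of the median shift (0.8 kcal/mol against 1.2 kcal/mol): eight of ten counted steps shift the same way, by anything from +0.4 kcal/mol to +1.8 kcal/mol, so the rule gives the direction rather than the size. On this step: -16.2 kcal/mol plus 1.2 kcal/mol gives -15.0 kcal/mol; at ωB97M-V/def2-TZVP the calculation gives -15.2 kcal/mol; the two values lie 0.2 kcal/mol apart, inside the margin; taken over unchanged, the value at M06-2X/def2-TZVP would lie 1.0 kcal/mol from the one at ωB97M-V/def2-TZVP.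

How often such an estimate holds was counted on some computed cases of the class; for further cases it may hold less often.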